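Two bonds to settle in `C[C:3](=[CH2:5])[CH2:6][O:2][S@@:1](=O)C(F)(F)F>>C[C:3]([CH2:5][S:1](=O)(C(F)(F)F)=[O:2])=[CH2:6]`: C5-S1 forms and C6-O2 breaks. The step drawn here, read from left to right, is a [2,3] rearrangement of an allyl sulfinate to an allyl sulfone. I read the rest off the drawing. S1 is bonded to O2, O2 to C6, and C6 to C3. C3 also carries a methyl group and the double bond to C5. S1 keeps its trifluoromethyl group and its other oxygen from one side to the other. C3-C6 rises to a double bond. C5-C3 drops to a single bond. O2-S1 rises to a double bond. At the transition state the reacting atoms form a ring of five atoms: S1, O2, C6, C3 and C5.

One saddle point joins the two ends. How high is it? Which kind of energy do I quote for it, and counted from where? I fix the convention now: what follows is electronic energy at ωB97M-V/def2-TZVP on geometries from B3LYP-D3(BJ)/def2-SVP in the gas phase, with each barrier counted from the reactant at its lowest located minimum, wherever nothing else is named. The calculation gives the saddle point a barrier of 36.7 kcal/mol at ωB97M-V/def2-TZVP//B3LYP-D3(BJ)/def2-SVP in the gas phase, in electronic energy, above the reactant at its lowest located minimum.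

Now I walk through the kinds of energy, one at a time. Zero-point energy is my first stop, and it brings a barrier of 35.3 kcal/mol at ωB97M-V/def2-TZVP//B3LYP-D3(BJ)/def2-SVP in the gas phase, in electronic energy with zero-point energy, above the reactant at its lowest located minimum. I note one shift beside it: the barrier, counted from the reactant at its lowest located minimum, falls by 1.4 kcal/mol when electronic energy with zero-point energy takes the place of electronic energy at B3LYP-D3(BJ)/def2-SVP in the gas phase. Enthalpy is the next stop, with a barrier of 35.1 kcal/mol at ωB97M-V/def2-TZVP//B3LYP-D3(BJ)/def2-SVP in the gas phase, in enthalpy, above the reactant at its lowest located minimum. The free energy of activation is the Gibbs free energy of the transition state minus that of the reactant, both taken at a given temperature and standard state. In its harmonic form I read a barrier of 35.2 kcal/mol at ωB97M-V/def2-TZVP//B3LYP-D3(BJ)/def2-SVP in the gas phase, in free energy (harmonic, 1 atm), above the reactant at its lowest located minimum. With the low modes treated after Grimme, I reach a barrier of 35.3 kcal/mol at ωB97M-V/def2-TZVP//B3LYP-D3(BJ)/def2-SVP in the gas phase, in free energy (low modes after Grimme, 1 atm), above the reactant at its lowest located minimum. I note the Grimme shift beside it: the barrier, counted from the reactant at its lowest located minimum, falls by 1.4 kcal/mol when free energy (low modes after Grimme, 1 atm) takes the place of electronic energy at B3LYP-D3(BJ)/def2-SVP in the gas phase.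

The standard state is the last thing to change. In the harmonic treatment I write a barrier of 35.2 kcal/mol at ωB97M-V/def2-TZVP//B3LYP-D3(BJ)/def2-SVP in the gas phase, in free energy (harmonic, 1 M), above the reactant at its lowest located minimum. With the Grimme treatment I write a barrier of 35.3 kcal/mol at ωB97M-V/def2-TZVP//B3LYP-D3(BJ)/def2-SVP in the gas phase, in free energy (low modes after Grimme, 1 M), above the reactant at its lowest located minimum.

Where does the count start? Every barrier up to here starts from the reactant at its lowest located minimum. The path itself begins at a minimum of its own, and from there I count a barrier of 36.3 kcal/mol at ωB97M-V/def2-TZVP//B3LYP-D3(BJ)/def2-SVP in the gas phase, in electronic energy, above the minimum at the reactant end of the path.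

Now, where the step leads. The path ends with a reaction energy of -8.1 kcal/mol at ωB97M-V/def2-TZVP//B3LYP-D3(BJ)/def2-SVP in the gas phase, in electronic energy, between the minima at the two ends of the path. I also note a reaction energy of 4.6 kcal/mol at B3LYP-D3(BJ)/def2-SVP in the gas phase, in electronic energy, between the minima at the two ends of the path.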